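Both paths begin from the same kind of molecule, a four-membered carbon ring that holds a ketone and a ring alkene. Its labelled form is `C[C:7]1=[CH:8][C:6](=O)[C@@:5]1(C)F`. C6 is the carbonyl carbon, C5 carries a methyl group and the fluorine, C7 carries the second methyl group, and C8 carries a hydrogen. The drawing for the second path, `C[C:7]1=[CH:8][C:6](=O)[C@:5]1(C)F`, differs only in the configuration at C5. The two drawings are mirror images, and either enantiomer can take either path.

The two paths also share their bond changes. C6-C5 breaks, and the ring opens. C6-C8 rises to a double bond, which gives the ketene unit of the product. C7-C5 rises to a double bond as well, and C8-C7 drops to a single bond. Read along the product, the atoms run from the oxygen through C6 and C8 to C7 and C5, an open chain of four carbons where the reactant had a ring.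

The fork therefore lies in the name of the product alkene and in no bond. C5 holds a methyl group and the fluorine, and C7 holds a methyl group and C8, so the double bond between them can exist in two forms. Written whole, the E-alkene path is `C[C:7]1=[CH:8][C:6](=O)[C@@:5]1(C)F>>C/[C:7]([CH:8]=[C:6]=O)=[C:5](/C)F`, and the Z-alkene path is `C[C:7]1=[CH:8][C:6](=O)[C@:5]1(C)F>>C/[C:7]([CH:8]=[C:6]=O)=[C:5](\C)F`.

Four questions are open. Where along the path does each transition state stand? What do the breaking bond and its two carbons look like at each saddle point? How high is each barrier? And how do the two products compare in energy with their reactants?

The saddle points come next, and bond orders are Wiberg bond orders in the IAO basis and charges are IAO charges, at B3LYP-D3(BJ)/def2-SVP. For their place along the path, the transition state is central in both paths. Turning to the breaking bond and the two carbons at its ends, the two paths are about the same in the C6-C5 distance, the charge on C6 and the charge on C5, all at the transition state.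

The heights of the two barriers are the next matter, and for these, energies are given in electronic energy at ωB97M-V/def2-TZVP//B3LYP-D3(BJ)/def2-SVP in the gas phase, unless something else is named, and a barrier is counted from the reactant at its lowest located minimum. From the E-alkene path to the Z-alkene path the barrier in electronic energy above the reactant at its lowest located minimum at ωB97M-V/def2-TZVP//B3LYP-D3(BJ)/def2-SVP in the gas phase goes up by 9.2 kcal/mol, from 29.6 kcal/mol to 38.8 kcal/mol. With both barriers now in view, the E-alkene path is favoured over the Z-alkene path, of the paths computed.

The open chains at the end of each path are the next thing to examine. For these two products, the reaction energy in electronic energy between the separate, relaxed molecules of the two sides at ωB97M-V/def2-TZVP//B3LYP-D3(BJ)/def2-SVP in the gas phase on the E-alkene path, 1.1 kcal/mol, and that on the Z-alkene path, 0.3 kcal/mol, are about the same.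

Last comes the level used for the geometries themselves: the barrier in electronic energy above the reactant at its lowest located minimum at B3LYP-D3(BJ)/def2-SVP in the gas phase on the E-alkene path, 25.7 kcal/mol, is lower than that on the Z-alkene path, 34.9 kcal/mol.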